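Straight off the drawing, what sits on and next to the reacting atoms: `C[C@@:3]12[N:4]=[N:6][C@@H:9]([N:5]=[N:2]1)[C:1](C)=[C:7]2C(F)(F)F>>C[c:3]1[n:4][n:6][cH:9][c:1](C)[c:7]1C(F)(F)F.[N:5]#[N:2]`. As drawn, from left to right, this step is a retro-Diels-Alder loss of dinitrogen from the bicyclic adduct of an azine and an alkyne. C3 carries a methyl group, and C9 carries a hydrogen. These two carbons are the bridgeheads of the reactant, and three bridges of two atoms each run between them. The N4-N6 bridge holds a nitrogen-nitrogen double bond, with N4 bonded to C3 and N6 bonded to C9. The N2-N5 bridge holds a second double bond of that kind, with N2 bonded to C3 and N5 bonded to C9. The third bridge holds a carbon-carbon double bond: C7 is bonded to C3 and bears the trifluoromethyl group, and C1 is bonded to C9 and bears a methyl group. Two bonds break, C3-N2 and N5-C9, and these are the two bonds that tie the N2-N5 bridge to the bridgeheads. That bridge comes off as dinitrogen, `[N:5]#[N:2]`, and N2-N5 rises to a triple bond. The other product, `C[c:1]1[cH:9][n:6][n:4][c:3](C)[c:7]1C(F)(F)F`, has one six-membered ring, made up of C3, N4, N6, C9, C1 and C7. In that ring, C3-N4, C3-C7, C9-N6 and C9-C1 gain double-bond character, and C3 and C9 each now have three neighbours. The class here is one where one molecule passes through the saddle point; the barriers stand above the reactant at its lowest located minimum, and B3LYP-D3(BJ)/def2-SVP supplied energies, geometries and harmonic frequencies, for an ideal gas at 298.15 K and 1 atm. Zero-point energy, thermal enthalpy and entropy all change on the way up; the first two changes, and minus the temperature times the third, make the electronic barrier a free energy of activation. A correction of -1.0 kcal/mol leads from this step's barrier of 1.4 kcal/mol in electronic energy to 0.4 kcal/mol in free energy. In the 53 steps counted for this class the median correction is -0.8 kcal/mol, four in five from -1.0 kcal/mol to -0.7 kcal/mol; this step's correction lies at the lower end of that range. For a further step of the class: its electronic barrier less 0.8 kcal/mol, margin 0.2 kcal/mol: enough in at least four of five counted steps. On this step the rule predicts 0.6 kcal/mol, the calculation finds 0.4 kcal/mol, 0.2 kcal/mol away, inside the margin.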